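Which bonds does the step `F[C:5]F.CCC(=O)[C:3](C)=[CH2:1]>>CCC(=O)[C@:3]1(C)[C:5](F)(F)[CH2:1]1` make and which does it break, and what stands at the reacting atoms on each side?

The step drawn here, read from left to right, is an addition of a singlet carbene to an alkene (cyclopropanation).

C5-C1 forms and C5-C3 forms, while C1-C3 drops to a single bond. No bond is lost outright on the way from the left side to the right. The step joins two molecules into one, and the right side holds no further product.

The carbene `F[C:5]F` consists of the single carbon C5 and two fluorine atoms; C5 carries no hydrogen and is drawn neutral. The alkene `[CH2:1]=[C:3](C)C(=O)CC` is also a ketone, with its carbon-carbon double bond attached directly to the carbonyl carbon. C1 is the methylene end of that double bond and carries two hydrogens. C3 is its other end and carries a methyl group and the carbonyl carbon, whose remaining substituent is an ethyl group.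

The product `CCC(=O)[C@@:3]1(C)[CH2:1][C:5]1(F)F` is a ketone with a three-membered ring. C3 is drawn as a stereocentre in the product, and its four neighbours are the methyl carbon, the carbonyl carbon, C1 and C5.

Reaction energies are differences between the separate, relaxed molecules of the two sides; all energies are electronic energies in the gas phase; the two levels differ in how the energy is computed, not in the structures: the geometries are those of B3LYP-D3(BJ)/def2-SVP.

This step's reaction energy reads -50.7 kcal/mol at B3LYP/def2-SVP and -54.2 kcal/mol at B3LYP-D3(BJ)/def2-SVP; the shift is -3.5 kcal/mol.

Among the 134 steps counted for this class, shifts run from -7.1 kcal/mol to -3.4 kcal/mol in eight cases of ten, with a median of -4.2 kcal/mol; this step is among those counted and lies inside that span.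

For a further step of this class, the estimate of the reaction energy at B3LYP-D3(BJ)/def2-SVP is the value at B3LYP/def2-SVP less 4.2 kcal/mol, allowing 2.9 kcal/mol, that span's farthest reach from its median; what the margin covers is the shift's spread among the counted steps, not the error of either level.

On this step: -50.7 kcal/mol less 4.2 kcal/mol gives -54.9 kcal/mol; the value computed at B3LYP-D3(BJ)/def2-SVP is -54.2 kcal/mol, a gap of 0.7 kcal/mol, inside the margin.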